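Which bonds have to be made and broken across `C1COC(/[CH:1]=[CH:3]/[CH2:5][SiH3:6])O1>>C1COC([C@@H:1]([SiH3:6])[CH:3]=[CH2:5])O1`? Si6-C1 has to form, and Si6-C5 has to break. As drawn, from left to right, this step is a 1,3-silyl shift of an allylsilane.

What is the reactant built from? A chain of three carbon atoms, C1, C3 and C5, is attached to a five-membered ring. That ring holds two oxygen atoms and three carbon atoms, and the ring carbon between the two oxygen atoms carries the chain through its bond to C1.

What sits at each reacting atom at the start? C1 bears one hydrogen atom and the ring carbon. C3 bears one hydrogen atom. C5 bears two hydrogen atoms and Si6, and Si6 bears three hydrogen atoms. C3-C1 is the double bond of the reactant, drawn trans, with the ring carbon and C5 on opposite sides of it.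

What becomes of the carbon chain? C5-C3 rises to a double bond, and C3-C1 drops to a single bond.

Which atoms stand outside these changes? The five-membered ring is the same on both sides of the arrow, and each hydrogen atom stays on the atom that carried it.

What is new in the product? C1 now bears four different groups: Si6, one hydrogen atom, C3 and the ring carbon. It is a stereocentre, drawn as one enantiomer. C5 is now a methylene end, and the silyl group stands on the carbon next to the ring.

Both barriers are electronic energies in the gas phase, counted from the reactant at its lowest located minimum, on geometries from B3LYP-D3(BJ)/def2-SVP.

50.6 kcal/mol at B3LYP/def2-SVP, 49.3 kcal/mol at B3LYP-D3(BJ)/def2-SVP: this step's barrier moves by -1.3 kcal/mol between the two.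

Eight of ten of the 138 steps of its class computed alike show a move between -2.6 kcal/mol and -0.4 kcal/mol, with a median of -1.6 kcal/mol: this step lies inside that span.

The barrier at B3LYP/def2-SVP with the class's median added came within 1.2 kcal/mol of the barrier at B3LYP-D3(BJ)/def2-SVP in eight of ten or more of these steps: allow for as much on a next step of the class.

This step's own sum, 49.0 kcal/mol, misses its barrier at B3LYP-D3(BJ)/def2-SVP by 0.3 kcal/mol: within the allowance; taken as it is, the barrier at B3LYP/def2-SVP misses that at B3LYP-D3(BJ)/def2-SVP by 1.3 kcal/mol; this step is one of the 138 steps counted.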